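Student: For `C=C[C:1](N)=[O:4].C[CH2:7][CH2:9][NH2:2]>>[NH:2]=[CH2:9].C=C[C:1](N)([OH:4])[CH2:7]C`, which bonds change, and how hard is this step?

Tutor: The forecaster thought straight away of one cyclic transfer, with H2 passing from N2 to O4 and C7 passing from C9 to C1. Take your time with the drawing now, and find each labelled atom before you go on. Partner A is `C[CH2:7][CH2:9][NH2:2]`, which bears N2, H2, C7 and C9, and partner B is `C=C[C:1](N)=[O:4]`, which bears C1 and O4. In partner A, N2 carries H2 and is joined to C9, and C9 is joined to C7. In partner B, C1 carries O4, the amino group and the vinyl group. C7-C1 forms and H2-O4 forms, while C9-C7 breaks and N2-H2 breaks. C9-N2 rises to a double bond, and C1-O4 drops to a single bond. The transition state has the reacting atoms in a ring of six atoms: C1, C7, C9, N2, H2 and O4. What leaves is `C=N`, and what remains is `C=C[C:1](N)([OH:4])[CH2:7]C`, where C1 bears the hydroxyl group and an ethyl group.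

What would all that cost? The forecaster judged the step to be costly. It reasoned that an unactivated carbon-carbon sigma bond would have to break in concert with the hydrogen motion. It argued that the carbon fragment would be a poor leaving partner, and that the cyclic transition state should be poorly stabilised. The forecaster thought C1 would be a weak electrophile, since the nitrogen on it would donate into the carbonyl. It reasoned that the step would trade a strong carbon-oxygen double bond for a weaker carbon-nitrogen double bond, and that the step should therefore cost energy overall. From that it concluded that the transition state would be late. The forecaster guessed a figure for the barrier and a length for each of H2-O4 and N2-H2.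

Now to the calculation, and we start with the separate partners. The gap from the HOMO of partner A to the LUMO of partner B at B3LYP-D3(BJ)/def2-SVP, 5.1 eV, is smaller than the gap from the HOMO of partner B to the LUMO of partner A at B3LYP-D3(BJ)/def2-SVP, 8.4 eV. Behind that gap stand the HOMO of partner A at -6.3 eV at B3LYP-D3(BJ)/def2-SVP and the LUMO of partner B at -1.2 eV at B3LYP-D3(BJ)/def2-SVP.

Next comes the saddle point itself. It has a single imaginary frequency of 437i cm-1, and N2-H2 makes up 45% of the stretching of the four forming and breaking bonds in the imaginary mode.

Where does the hydrogen stand? For the oxygen side of the transfer, the geometries give H2-O4 measuring 0.98 Å at the product end of the path and H2-O4 measuring 1.07 Å at the transition state. The forecast of 1.20 Å for H2-O4 is 0.13 Å longer than the calculated value. The nitrogen side of the same hydrogen has N2-H2 measuring 1.02 Å at the reactant end of the path and N2-H2 measuring 1.44 Å at the transition state. The forecast of 1.35 Å for N2-H2 is 0.09 Å shorter than the calculated value and counts as a hit.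

Then look at the carbon end of the ring. The bond that goes shows C9-C7 measuring 1.54 Å at the reactant end of the path and C9-C7 measuring 2.55 Å at the transition state. The bond that arrives shows C7-C1 measuring 2.58 Å and C7-C1 measuring 1.55 Å at the product end of the path.

To put all four bonds on one scale we need a convention: the charges are IAO charges and the bond orders are of Wiberg's kind, in the IAO basis, at B3LYP-D3(BJ)/def2-SVP. On the two bonds of the hydrogen, N2-H2 stands at 74% of its change in bond order at the transition state, and H2-O4 stands at 72% of its change in bond order. On the carbon side, C9-C7 stands at 78% of its change in bond order, and C7-C1 stands at 29% of its change in bond order. On average the four forming and breaking bonds stand at 63% of their change in bond order. The blind forecast that the transition state would be late holds: the transition state is late.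

The two ring bonds whose atoms stay joined carry a C9-N2 bond order of 1.73 at the transition state and a C1-O4 bond order of 1.25. Now the atoms themselves. On C7 the calculation has a charge of -0.24 e on C7 at the reactant end of the path and a charge of -0.44 e on C7 at the transition state. On N2 it has a charge of -0.56 e on N2 at the reactant end of the path and a charge of -0.44 e on N2 at the transition state.

Last comes the cost that you asked about. Energies are given in electronic energy at ωB97M-V/def2-TZVP//B3LYP-D3(BJ)/def2-SVP in the gas phase, unless something else is named, and a barrier is counted from the complex of the two partners. The step carries a 26.2 kcal/mol reaction energy in electronic energy between the minima at the two ends of the path at ωB97M-V/def2-TZVP//B3LYP-D3(BJ)/def2-SVP in the gas phase. On the geometries optimised at B3LYP-D3(BJ)/def2-SVP, the saddle point's and those of the minima on both sides, the barrier in electronic energy above the complex of the two partners in the gas phase comes to 82.2 kcal/mol at B3LYP-D3(BJ)/def2-SVP, 90.4 kcal/mol at M06-2X/def2-TZVP and 93.2 kcal/mol at ωB97M-V/def2-TZVP. The blind forecast of 68.0 kcal/mol for the barrier in electronic energy above the complex of the two partners at ωB97M-V/def2-TZVP//B3LYP-D3(BJ)/def2-SVP in the gas phase lies 25.2 kcal/mol under the calculated value.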